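`C[S@:8](=[O:7])[C@@:1]1(C2CC2)CCCC[CH2:2]1`

Start at C1: this ring carbon carries a methylsulfinyl group through S8 and also a cyclopropyl group, and its ring neighbour C2 is a methylene that holds H2. The step as drawn is `C[S@:8](=[O:7])[C@@:1]1(C2CC2)CCCC[CH2:2]1>>C[S:8][OH:7].C1CC[CH:2]=[C:1](C2CC2)C1`. The step drawn here, read from left to right, is a sulfoxide syn elimination.

On the left stands one molecule, built on a saturated six-membered carbon ring. Besides its two ring neighbours, C1 has S8 and the cyclopropyl group as partners, and it bears no hydrogen. S8 carries a methyl group and O7, drawn with a double bond to sulfur. On the right stand two molecules. One has a methyl group on S8, a single bond from S8 to O7, and the former H2 on O7. The other is a cyclohexene with its double bond between C1 and C2 and the cyclopropyl group on C1. Two bonds break, C1-S8 and H2-C2. One bond forms, H2-O7. H2 passes from C2 to O7, and S8 leaves C1 with O7 still attached. C2-C1 rises to a double bond. On the product side, C2 bears one hydrogen and C1 bears none.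

Both levels are run on one set of geometries, from B3LYP-D3(BJ)/def2-SVP; by reaction energy is meant the difference between the separate, relaxed molecules of the two sides; all energies are electronic energies in the gas phase. The reaction energy of this step is 13.4 kcal/mol at M06-2X/def2-TZVP, 15.2 kcal/mol at ωB97M-V/def2-TZVP; the shift is +1.8 kcal/mol. Within the class, over 87 counted steps, the shift has a median of +1.9 kcal/mol, eight of ten from +1.5 kcal/mol to +2.3 kcal/mol; among those counted, this step lies inside that span. For a further step in this class, the class's rule gives its reaction energy at ωB97M-V/def2-TZVP as the one at M06-2X/def2-TZVP plus 1.9 kcal/mol, usually to within 0.4 kcal/mol (how far the span above reaches from its median); it is the shift's spread that the margin measures: how near either level comes to the true value is another matter. Applied to this step, the rule turns 13.4 kcal/mol into 15.3 kcal/mol (plus 1.9 kcal/mol); the calculation at ωB97M-V/def2-TZVP has 15.2 kcal/mol, 0.1 kcal/mol away, inside the margin.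

How often such an estimate holds was counted on some computed cases of the class; for further cases it may hold less often.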